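`CC[C:4](=[CH2:7])[C:5](=[OH+])[C:9](C(F)(F)F)=[CH2:3]`

An ethyl group on C4, a trifluoromethyl group on C9, and between those two carbons C5, which carries a protonated oxygen: these are the groups at the reacting atoms in `CC[C:4](=[CH2:7])[C:5](=[OH+])[C:9](C(F)(F)F)=[CH2:3]>>CC[C+:4]1[CH2:7][CH2:3][C:9](C(F)(F)F)=[C:5]1O`. As drawn, from left to right, this step is a Nazarov cyclisation. The molecule on the left, `[CH2:7]=[C:4](CC)[C:5](=[OH+])[C:9](=[CH2:3])C(F)(F)F`, is a ketone with a proton on its oxygen, and the formal positive charge is drawn on that oxygen. An alkene stands on each side of C5. C4 is double-bonded to the methylene end C7, and C9 is double-bonded to the methylene end C3. A chain of five carbons, C7, C4, C5, C9 and C3, runs from one methylene end to the other, and C7 and C3 carry only hydrogens. The substituted alkene carbons, C4 and C9, are each joined directly to C5. The two methylene ends are the atoms that become joined: C7-C3 forms, and it is the one new bond between atoms that were unconnected on the left. C7-C4 drops to a single bond. C9-C3 drops to a single bond as well. C5-C9 rises to a double bond. No bond breaks in this step. The product, `CC[C+:4]1[CH2:7][CH2:3][C:9](C(F)(F)F)=[C:5]1O`, holds a new five-membered ring made of C4, C7, C3, C9 and C5. C4 now bears the formal positive charge beside its ethyl group, and the new double bond joins C9, with its trifluoromethyl group, to C5, which now bears a hydroxyl group. The geometries come from B3LYP-D3(BJ)/def2-SVP; the barriers, electronic energies in the gas phase, count from the reactant at its lowest located minimum. From M06-2X/def2-TZVP to ωB97M-V/def2-TZVP this step's barrier goes from 16.1 kcal/mol to 15.5 kcal/mol: by -0.6 kcal/mol. The class's own record, 133 steps computed alike: a median move of -0.7 kcal/mol, eight of ten from -1.4 kcal/mol to -0.2 kcal/mol: this step lies inside that span. Add the class's median to a barrier at M06-2X/def2-TZVP: in eight of ten or more of these steps the sum lay within 0.7 kcal/mol of the barrier at ωB97M-V/def2-TZVP; on a next step of the class allow for as much. For this step too the sum came within the allowance: 15.4 kcal/mol, 0.1 kcal/mol from its barrier at ωB97M-V/def2-TZVP; taken as it is, the barrier at M06-2X/def2-TZVP misses that at ωB97M-V/def2-TZVP by 0.6 kcal/mol; this step is itself among the 133 steps counted.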